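`C=C[C:2]#[N+:3][O-:8].CO[C@@H](C)[CH:1]=[O:7]`

Start with the ring: at the saddle point the reacting atoms C2, N3, O8, C1 and O7 form a ring of five atoms. The reaction as drawn is `C=C[C:2]#[N+:3][O-:8].CO[C@@H](C)[CH:1]=[O:7]>>C=C[C:2]1=[N:3][O:8][C@H:1]([C@H](C)OC)[O:7]1`. The step drawn here, read from left to right, is a 1,3-dipolar cycloaddition of a nitrile oxide to a carbonyl group.

Left side, the nitrile oxide `C=C[C:2]#[N+:3][O-:8]`: an open chain running from a vinyl group to C2, then N3, then O8. C2 is triply bonded to N3, N3 carries the formal plus charge and O8 the formal minus charge. The vinyl group stands directly on C2 and is the one substituent of this molecule; N3 and O8 carry nothing further. Its carbon-carbon double bond appears unchanged on the right side of the drawing.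

Other molecule, `CO[C@@H](C)[CH:1]=[O:7]`: an aldehyde. C1 is the carbonyl carbon, double-bonded to O7, and it bears a hydrogen and a branched carbon. That neighbouring carbon is a stereocentre carrying a methoxy group, a methyl group and a hydrogen, so the methoxy oxygen stands one atom away from C1. O7 carries nothing further.

Now the bonds. C2 and O8 are the two end atoms of the three-atom unit around N3, and C1 and O7 are the two atoms of the carbonyl group. Two bonds form, both between the two molecules, and each joins a carbon to an oxygen: C2-O7 forms and O8-C1 forms. Neither molecule loses a bond outright in the drawing. C2-N3 is drawn triple on the left and double on the right. O7-C1 drops to a single bond. N3-O8 is drawn single on both sides, and the formal charges on N3 and O8 are gone on the right.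

The product is `C=C[C:2]1=[N:3][O:8][C@H:1]([C@H](C)OC)[O:7]1`. Here C2, N3, O8, C1 and O7 are closed into one ring, with C2 doubly bonded to N3. C2 still bears the vinyl group. C1 now carries O7, O8, its hydrogen and the branched carbon, four different groups, and it is drawn as a new stereocentre right beside the methoxy-bearing carbon, which keeps its three substituents.

A bond's progress is the share made of its change in Wiberg bond order from end to end of the path; the energies, electronic, in the gas phase, at B3LYP-D3(BJ)/def2-SVP, count from the complex of the two partners. 15.4 kcal/mol is the barrier, -27.4 kcal/mol the reaction energy. The saddle point in numbers: C2-O7 1.99 Å (bond order 0.29) and O8-C1 2.08 Å (bond order 0.32). On the mean the two forming bonds have come 31% of their way at the saddle point; the 50 steps of its class computed alike show a median of 30%, eight of ten between 27% and 31%: this step lies at the upper edge of that span, within a point of its end. Of these steps the half with a reaction energy of -28.4 kcal/mol or under has its saddle points at a median of 29%, the other half at 31%: in this class the bonds have come less far at the saddle points of the more downhill steps; this step is of the less downhill half. Beside two other classes computed alike, from the most downhill on, each with its median reaction energy and the median of how far the bonds have come at its saddle points: a 1,3-dipolar cycloaddition of an azomethine ylide to an alkyne, 126 steps: -67.5 kcal/mol, 21%; this step's class, 50 steps: -28.4 kcal/mol, 30%; a retro-Diels-Alder loss of carbon dioxide from the bicyclic adduct of a 2-pyrone and an alkene, 59 steps: -8.5 kcal/mol, 54%. In this step's class the bonds have come within 3 points of the class's median in eight of ten or more of the steps: so much to allow for on a next step of the class; less far the more downhill that next step is. This step's reaction energy is better taken from ωB97M-V/def2-TZVP, which on the same geometries gives -36.5 kcal/mol. At ωB97M-V/def2-TZVP the median reaction energy for this step's class would be about -38 kcal/mol in place of -28.4 kcal/mol.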